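I start with the groups. In `[CH:9]#[N+:4][S-:6].CCC[C:1]1=[CH:2]CCC1>>CCC[C@:1]12CCC[C@H:2]1[S:6][N:4]=[CH:9]2`, C1 carries a propyl group and C2 carries one hydrogen. The alkene sits in a five-membered carbon ring. On the other partner, C9 carries one hydrogen and a triple bond to N4. N4 bears the formal positive charge and S6 the formal negative charge. Two bonds must form: C9-C1 and S6-C2. C1-C2 drops to a single bond, and C9-N4 drops to a double bond.

The step drawn here, read from left to right, is a 1,3-dipolar cycloaddition of a nitrile sulfide to an alkene.

Before any number, I take the forecaster's view. One would expect this dipole to hold its charge separation poorly, and it should sit high above the cycloadduct. The forecaster reasoned that such a dipole should react readily. The forecaster thought that the propyl group and the ring at C1 would raise the transition state against an unsubstituted alkene. It reasoned that a fragile dipole and an alkene would trade their pi systems for two sigma bonds. It expected the cis ring fusion to temper that gain. The forecaster concluded that the step should stay strongly downhill.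

Now I need a number. Unless something else is named, an energy here is an electronic energy at ωB97M-V/def2-TZVP on geometries from B3LYP-D3(BJ)/def2-SVP in the gas phase, and a barrier is counted from the separated molecules. The calculation gives a barrier in electronic energy above the separated molecules at ωB97M-V/def2-TZVP//B3LYP-D3(BJ)/def2-SVP in the gas phase that comes to 9.8 kcal/mol. The blind forecast of 13.0 kcal/mol for the barrier in electronic energy above the separated molecules at ωB97M-V/def2-TZVP//B3LYP-D3(BJ)/def2-SVP in the gas phase was 3.2 kcal/mol too high.

I move on one kind of energy at a time. Zero-point energy comes in with a barrier in electronic energy with zero-point energy above the separated molecules at ωB97M-V/def2-TZVP//B3LYP-D3(BJ)/def2-SVP in the gas phase that comes to 11.0 kcal/mol. Enthalpy comes next, as a barrier in enthalpy above the separated molecules at ωB97M-V/def2-TZVP//B3LYP-D3(BJ)/def2-SVP in the gas phase that comes to 10.3 kcal/mol. Free energy is the next stop, and there I find a barrier in free energy (harmonic, 1 atm) above the separated molecules at ωB97M-V/def2-TZVP//B3LYP-D3(BJ)/def2-SVP in the gas phase that comes to 22.2 kcal/mol.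

The treatment of low modes after Grimme gives each vibration an entropy between that of a harmonic oscillator and that of a free rotor, the softer the vibration the closer to the rotor, while zero-point energy and enthalpy stay harmonic.

That treatment brings a barrier in free energy (low modes after Grimme, 1 atm) above the separated molecules at ωB97M-V/def2-TZVP//B3LYP-D3(BJ)/def2-SVP in the gas phase that comes to 22.5 kcal/mol. The standard state is my last switch, and it brings a barrier in free energy (harmonic, 1 M) above the separated molecules at ωB97M-V/def2-TZVP//B3LYP-D3(BJ)/def2-SVP in the gas phase that comes to 20.3 kcal/mol. With both switches set, I note a barrier in free energy (low modes after Grimme, 1 M) above the separated molecules at ωB97M-V/def2-TZVP//B3LYP-D3(BJ)/def2-SVP in the gas phase that comes to 20.6 kcal/mol.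

I keep the geometries and change the level. On the geometries optimised at B3LYP-D3(BJ)/def2-SVP, the saddle point's and those of the minima on both sides, the barrier in electronic energy above the separated molecules in the gas phase comes to 5.1 kcal/mol at B3LYP-D3(BJ)/def2-SVP, 11.1 kcal/mol at M06-2X/def2-TZVP, 6.5 kcal/mol at PBE0-D3(BJ)/def2-TZVP, 10.1 kcal/mol at ωB97X-D/6-311+G(d,p) and 9.8 kcal/mol at ωB97M-V/def2-TZVP. I take the shifts one at a time. Set against B3LYP-D3(BJ)/def2-SVP, M06-2X/def2-TZVP//B3LYP-D3(BJ)/def2-SVP raises the barrier, counted from the separated molecules, by 6.0 kcal/mol, both in electronic energy in the gas phase. Next, set against B3LYP-D3(BJ)/def2-SVP, PBE0-D3(BJ)/def2-TZVP//B3LYP-D3(BJ)/def2-SVP raises the barrier, counted from the separated molecules, by 1.4 kcal/mol, both in electronic energy in the gas phase. Then, set against B3LYP-D3(BJ)/def2-SVP, ωB97X-D/6-311+G(d,p)//B3LYP-D3(BJ)/def2-SVP raises the barrier, counted from the separated molecules, by 5.0 kcal/mol, both in electronic energy in the gas phase.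

Continuum solvent comes last. Going from the gas phase to a conductor-like polarizable continuum model of acetonitrile at B3LYP-D3(BJ)/def2-SVP, in electronic energy, raises the barrier, counted from the separated molecules, by 2.0 kcal/mol. Next, going from the gas phase to the SMD (solvation model based on density) continuum model of acetonitrile at B3LYP-D3(BJ)/def2-SVP, in electronic energy, raises the barrier, counted from the separated molecules, by 2.3 kcal/mol. Then, going from the gas phase to a conductor-like polarizable continuum model of toluene at B3LYP-D3(BJ)/def2-SVP, in electronic energy, raises the barrier, counted from the separated molecules, by 1.1 kcal/mol. Finally, going from the gas phase to the SMD (solvation model based on density) continuum model of toluene at B3LYP-D3(BJ)/def2-SVP, in electronic energy, raises the barrier, counted from the separated molecules, by 1.8 kcal/mol.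

Now I turn to where the step leads. The path shows a -41.3 kcal/mol reaction energy in electronic energy between the minima at the two ends of the path at B3LYP-D3(BJ)/def2-SVP in the gas phase. The step closes with a -49.9 kcal/mol reaction energy in electronic energy between the minima at the two ends of the path at ωB97M-V/def2-TZVP//B3LYP-D3(BJ)/def2-SVP in the gas phase. The two sides give a -54.6 kcal/mol reaction energy in electronic energy between the separate, relaxed molecules of the two sides at ωB97M-V/def2-TZVP//B3LYP-D3(BJ)/def2-SVP in the gas phase. The blind forecast of -48.0 kcal/mol for the reaction energy in electronic energy between the separate, relaxed molecules of the two sides at ωB97M-V/def2-TZVP//B3LYP-D3(BJ)/def2-SVP in the gas phase was 6.6 kcal/mol too high.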